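The question is which bonds change, and between which labelled atoms, in `Fc1cccc([C@@H:2]2[CH2:10][C@@H:4]3[CH:1]=[CH:11][C@H:5]2[CH:7]=[CH:6]3)c1>>Fc1cccc([CH:2]=[CH2:10])c1.[cH:4]1[cH:1][cH:11][cH:5][cH:7][cH:6]1`, and what sits at the reacting atoms. In the reactant `Fc1cccc([C@@H:2]2[CH2:10][C@H:4]3[CH:6]=[CH:7][C@@H:5]2[CH:11]=[CH:1]3)c1`, C2 carries a meta-fluorophenyl group and one hydrogen, while its neighbour C10 is a methylene carbon. Next to them stand the bridgehead carbons, C4 bonded to C10 and C5 bonded to C2, each with one hydrogen.

As drawn, from left to right, this step is a retro-Diels-Alder loss of an alkene from a bicyclooctadiene to an arene.

Two further bridges join C4 and C5. One consists of C1 and C11, linked by a double bond, with C1 on C4 and C11 on C5; the other consists of C6 and C7, linked by a double bond, with C6 on C4 and C7 on C5. The bridgeheads and these four alkene carbons make up a six-membered ring whose two double bonds stand across from each other. C4-C10 breaks and C5-C2 breaks: these two bonds tie the bridge of C2 and C10 to the bridgeheads. C2-C10 rises to a double bond, which gives the vinyl group of meta-fluorostyrene `[CH2:10]=[CH:2]c1cccc(F)c1`, with the aryl ring on C2 and the methylene end at C10. The six ring carbons end up as benzene `[cH:4]1[cH:1][cH:11][cH:5][cH:7][cH:6]1`: C4-C1, C4-C6, C11-C5 and C5-C7, drawn single in the reactant, and C1-C11 and C7-C6, drawn double there, are the six bonds of its ring, drawn alike. The reactant is drawn with defined stereocentres at C2, C4 and C5; the products have none.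

The zero of every barrier is the reactant at its lowest located minimum; every barrier here is an electronic energy at B3LYP-D3(BJ)/def2-SVP; the geometries are those optimised in the gas phase, and a solvent model enters by single-point energies on them. This step's barrier stands at 23.6 kcal/mol in the gas phase and at 23.2 kcal/mol in a conductor-like polarizable continuum model of toluene; that makes a shift of -0.4 kcal/mol. Across the 158 steps counted in this class, the shift of the barrier has -0.4 kcal/mol as its median and -0.6 kcal/mol to -0.1 kcal/mol as the span of eight in ten; this step belongs to those counted and lies within that span. Where a further step of this class comes in, the estimate of the barrier in the conductor-like model of toluene is the value in the gas phase less 0.4 kcal/mol, the margin being 0.3 kcal/mol (so far does the span reach from its median); the margin is on the shift alone, not on how true the continuum model is; more than half of the median shift is margin here (0.3 kcal/mol of 0.4 kcal/mol): the direction carries to a further step, the size much less so. For the step at hand, 23.6 kcal/mol less 0.4 kcal/mol gives 23.2 kcal/mol, the very value computed in the conductor-like model of toluene, to the tenth; without the 0.4 kcal/mol of the rule the gap is 0.4 kcal/mol. With the geometries unchanged, a better level, ωB97M-V/def2-TZVP, gives this step a gas-phase barrier of 31.8 kcal/mol.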